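Which groups sit at the reacting atoms of `C/[N:1]=[N+:3](\C)[N-:2]C(=O)CC#N.CO[C:5]#[CH:6]>>CO[C:5]1=[CH:6][N:1](C)[N:3](C)[N:2]1C(=O)CC#N`? The step drawn here, read from left to right, is a 1,3-dipolar cycloaddition of an azimine to an alkyne.

What does the azimine `C/[N:1]=[N+:3](\C)[N-:2]C(=O)CC#N` carry? It is a chain of three nitrogens. The end atom N1 bears a methyl group and is drawn with a double bond to the central N3, which bears a methyl group of its own and the formal positive charge. The other end atom, N2, holds the formal negative charge and an acyl group: a carbonyl carbon joined to a methylene that bears a cyano group.

What does the alkyne `[CH:6]#[C:5]OC` carry? C5 bears a methoxy group, and C6 bears one hydrogen.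

Which new bonds join the two molecules? N1-C6 forms and N2-C5 forms: the methyl-bearing end of the chain joins the hydrogen-bearing alkyne carbon, and the acylated end joins the methoxy-bearing carbon.

What becomes of the multiple bonds? N1-N3 drops to a single bond. C6-C5, a triple bond in the alkyne, is a double bond in the product.

What is the product? `CO[C:5]1=[CH:6][N:1](C)[N:3](C)[N:2]1C(=O)CC#N` is a five-membered ring, with N1, N3, N2, C5 and C6 in that order, and its three nitrogens are formally neutral.

Barriers are told in electronic energy, at B3LYP-D3(BJ)/def2-SVP; every structure stays as optimised in the gas phase; a solvent model changes the energy alone; a barrier is counted from the separated molecules.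

This step's barrier stands at 3.6 kcal/mol in the gas phase and at 6.6 kcal/mol in a conductor-like polarizable continuum model of toluene; that makes a shift of +3.0 kcal/mol.

Taking the 406 counted steps of the class together, the same change of medium shifts the barrier by +2.0 kcal/mol in the median, and by +0.8 kcal/mol to +3.3 kcal/mol in eight of ten; this step belongs to those counted and lies within that span.

With a further step of the class in view, the estimate of the barrier in the conductor-like model of toluene is the value in the gas phase plus 2.0 kcal/mol, in most cases within 1.3 kcal/mol, the span's greatest distance from the median; that margin is on the change of medium alone; at 1.3 kcal/mol the margin is over half of the median's 2.0 kcal/mol: the rule says which way the barrier shifts rather than how far.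

On the present step 3.6 kcal/mol plus 2.0 kcal/mol comes out at 5.6 kcal/mol, and the calculation in the conductor-like model of toluene has 6.6 kcal/mol, a distance of 1.0 kcal/mol, inside the margin; without the 2.0 kcal/mol of the rule the gap is 3.0 kcal/mol.

How often such an estimate holds was counted on some computed cases of the class; for further cases it may hold less often.

With the geometries unchanged, a better level, ωB97M-V/def2-TZVP, gives this step a gas-phase barrier of 11.3 kcal/mol.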